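In `CS(=O)(=O)[N:5]=[N+:3]=[N-:6].CO[C:9](OC)=[CH2:7]>>CO[C:9]1(OC)[N:6]=[N:3][N:5](S(C)(=O)=O)[CH2:7]1`, the bonds that have to be made are N5-C7 and N6-C9. N5-N3 drops to a single bond, and C7-C9 drops to a single bond. In the drawing, no bond breaks, and N3-N6 is drawn double on both sides. The step drawn here, read from left to right, is a 1,3-dipolar cycloaddition of an azide to an alkene. Partner A is `CS(=O)(=O)[N:5]=[N+:3]=[N-:6]`, which bears N3, N5 and N6, and partner B is `[CH2:7]=[C:9](OC)OC`, which bears C7 and C9. N5 carries the methylsulfonyl group, N3 is the central nitrogen and N6 the terminal one. C9 carries two methoxy groups, and C7 is a methylene end. The product holds a ring of five atoms, three nitrogens and two carbons.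

What is open can be put as questions. How far have the two new bonds come at the saddle point, and what has happened meanwhile to the bonds already present? Is there an intermediate on the way? Which partner gives electrons to the other? How high is the climb, and where does the step end?

The bond orders are of Wiberg's kind, in the IAO basis and the charges are IAO charges, at B3LYP-D3(BJ)/def2-SVP. The optimised saddle point has N5-C7 at 2.08 Å and N6-C9 at 2.20 Å at the transition state. The finished ring has an N5-C7 distance of 1.46 Å at the product end of the path and an N6-C9 distance of 1.51 Å. At the saddle point, the two new contacts carry a bond order of 0.39 for N5-C7 at the transition state and a bond order of 0.31 for N6-C9. N5-C7 has made 40% of its change in bond order, and N6-C9 has made 34% of its change in bond order. The bonds already present in the partners carry a bond order of 1.31 for N5-N3, a bond order of 1.35 for C7-C9 and a bond order of 2.08 for N3-N6.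

Where between reactant and product does this structure lie? On average the two forming bonds stand at 37% of their change in bond order, and the transition state is early. As for an intermediate, the path runs in one stage.

The direction of electron flow comes from the charges on each partner. Partner B has given up 0.23 e of charge at the transition state, and partner A has taken up 0.23 e of charge at the transition state. The frontier orbitals of the two molecules can be set beside this: the gap from the HOMO of partner B to the LUMO of partner A at B3LYP-D3(BJ)/def2-SVP, 3.6 eV, is smaller than the gap from the HOMO of partner A to the LUMO of partner B at B3LYP-D3(BJ)/def2-SVP, 9.7 eV.

That leaves the energy of the step. Here the level is ωB97X-D/def2-SVP//B3LYP-D3(BJ)/def2-SVP in the gas phase, energies are told in electronic energy and a barrier is measured from the complex of the two partners, save where something else is named. The climb in the calculation is a 32.7 kcal/mol barrier above the complex of the two partners, in electronic energy at ωB97X-D/def2-SVP//B3LYP-D3(BJ)/def2-SVP in the gas phase. For the finished ring, the computed result is a -24.6 kcal/mol reaction energy between the minima at the two ends of the path, in electronic energy at ωB97X-D/def2-SVP//B3LYP-D3(BJ)/def2-SVP in the gas phase.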